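What stands at the reacting atoms as drawn? The step is `COC(=O)OC[C:1](COC(=O)OC)=[O+:9][O-:6].[OH2:5]>>COC(=O)OC[C:1](COC(=O)OC)([O:9][OH:6])[OH:5]`. On the left, C1 is flanked by two identical arms, each a methylene group bound through oxygen to a methyl carbonate.

As drawn, from left to right, this step is an addition of the O-H bond of a single water or alcohol molecule across a carbonyl oxide, computed in the gas phase.

What are the molecules on the two sides? The left side has two. One is the carbonyl oxide, in which C1 is double-bonded to O9; O9 bears a formal positive charge, and the terminal O6 bound to it bears a formal negative charge. The other is water, whose oxygen is O5 and one of whose hydrogens is named H5. The right side has a single molecule, and it carries no formal charges.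

Which bonds are new on the product side, and which are gone? Two bonds form: C1-O5 and O6-H5. One bond breaks: O5-H5. The C1-O9 bond drops to a single bond.

Where does each water fragment end up? The oxygen O5, with the hydrogen that remains on it, is a hydroxyl group on C1. The hydrogen H5 now caps O6, and the chain through O9 and O6 is a hydroperoxide group on C1.

What does this do to the reacting carbon? C1 has three neighbours on the left and four on the right, and every bond it has on the right is a single bond. Both oxygen groups of the product share this one carbon, between the two carbonate arms.

Everything here is at B3LYP-D3(BJ)/def2-SVP in the gas phase, the geometries and harmonic frequencies too; throughout this class two molecules become one; each reaction energy is the difference between the separate, relaxed molecules of the two sides: what the product side has, less what the reactant side has. This step has an electronic reaction energy of -51.1 kcal/mol; with zero-point energy it stands at -45.9 kcal/mol: a correction of +5.2 kcal/mol. The correction is a change in zero-point energy, the energy that every vibration keeps even at absolute zero: one molecule made from two has more vibrations than the two had together. Class aside, over 22,029 computed steps in which two molecules become one, none larger than 28 non-hydrogen atoms, +4.5 kcal/mol is the median correction, and from +3.4 kcal/mol to +5.6 kcal/mol lie four in five; so a step of no known class is estimated by its electronic reaction energy plus 4.5 kcal/mol, with 1.1 kcal/mol as the margin. That count is mostly of cycloadditions, though, and a whole class of any kind can lie outside its margin. Set apart as this class, 95 counted steps show a median correction of +3.7 kcal/mol, with +2.9 kcal/mol to +4.9 kcal/mol for four in five; this step lies over that range. The reaction energy with zero-point energy of a further step of this class is estimated by its electronic reaction energy plus 3.7 kcal/mol, the margin being 1.2 kcal/mol (how far that range reaches from its median); a margin here is on the correction alone, not on the reaction energy's own accuracy. Worked on this step, the rule by the count of molecules gives -46.6 kcal/mol; computed: -45.9 kcal/mol; 0.7 kcal/mol apart, inside the count's margin of 1.1 kcal/mol. By the class's median, -51.1 kcal/mol plus 3.7 kcal/mol, the estimate for this step is -47.4 kcal/mol: a gap of 1.5 kcal/mol to the computed -45.9 kcal/mol, outside the class's margin of 1.2 kcal/mol; of the two the rule by the count of molecules lands nearer.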